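How do I read this step from its structures, and what does its barrier say about the next step of its kind?

Let us start with the groups that sit on the reacting atoms of this step, `[H]/N=C(/C)[C:5](=O)[C:2](=[O:6])[NH:4]C>>[O+:6]#[C-:2].[H]/N=C(/C)[C:5](=O)[NH:4]C`. The steps of its class are taken from two public data sets and computed anew: those in which the same pattern of bonds between the same elements forms, breaks and changes in order. The reactant, `[H]/N=C(/C)[C:5](=O)[C:2](=[O:6])[NH:4]C`, has two carbonyl carbons joined directly to each other, C5 and C2. C2 carries the doubly bonded O6 and the nitrogen N4: it is an amide carbon. N4 bears one hydrogen and a methyl group. C5 carries its own carbonyl oxygen: it is a ketone carbon. Its other neighbour is an imine carbon, which bears a methyl group and whose nitrogen bears a hydrogen. Around C2, then, stand all three of the other labelled atoms: O6, N4 and C5.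

Now take the changes one at a time. C2 leaves with O6 and nothing else, and both of its links to the rest of the molecule are lost: C5-C2 breaks and N4-C2 breaks. N4 stays with the larger fragment, where N4-C5 forms as a new bond. C2-O6 rises to a triple bond. Two bonds break and one forms in the same step. At the saddle point, N4, C5 and C2 form a three-membered ring, and C2-O6 lies outside it.

One product is carbon monoxide, `[C-:2]#[O+:6]`, drawn with a formal positive charge on O6 and a formal negative charge on C2. The other is `[H]/N=C(/C)[C:5](=O)[NH:4]C`, in which the new N4-C5 bond makes C5 an amide carbon, and C5 still bears the imine carbon.

Counted from the minimum at the reactant end of the path: electronic energies, gas phase, geometries from B3LYP-D3(BJ)/def2-SVP throughout. -1.3 kcal/mol: by so much this step's barrier moves from B3LYP/def2-SVP, 70.1 kcal/mol, to B3LYP-D3(BJ)/def2-SVP, 68.8 kcal/mol. Among the 58 steps of its class computed alike the median move is -0.6 kcal/mol; between -1.3 kcal/mol and -0.1 kcal/mol lie eight of ten: this step lies at the lower edge of that span. What to allow for on a next step of this class computed alike: 0.7 kcal/mol around the barrier at B3LYP/def2-SVP with the class's median added, as in eight of ten or more of these steps. For this step too the sum came within the allowance: 69.5 kcal/mol, 0.7 kcal/mol from its barrier at B3LYP-D3(BJ)/def2-SVP; with nothing added the two barriers lie 1.3 kcal/mol apart; this step is one of the 58 steps counted.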